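`C[Si](C)(C)/[CH:3]=[CH:5]\C.C[C:8](=[O:6])[O:1][OH:4]>>C[Si](C)(C)[C@H:3]1[C@@H:5](C)[O:4]1.C[C:8]([OH:6])=[O:1]`

`CCC/[CH:3]=[CH:5]\C.C[C:8](=[O:6])[O:1][OH:4]>>CCC[C@H:3]1[C@@H:5](C)[O:4]1.C[C:8]([OH:6])=[O:1]`

One class holds both reactions shown: taken from left to right as drawn, either one is an epoxidation of an alkene by a peracid (the Prilezhaev reaction).

The single change between the two structures lies on C3: the trimethylsilyl member carries a trimethylsilyl group there, bound through silicon, and the propyl member carries a propyl group, bound through a methylene carbon. On the left-hand side of each reaction stand two molecules. One is an alkene with its double bond between C3 and C5, a methyl group on C5 and the varied group on C3. The other is a peracid, whose C8 bears a methyl group, a double bond to O6 and a single bond to O1, with O1 joined to O4 and O4 to H4. On the right-hand side stand an epoxide, its ring closed through C3, C5 and O4, and acetic acid, with the former H4 on O6. The same bonds change in both members. C5-O4, C3-O4 and H4-O6 are new on the right-hand side, and O4-H4 and O4-O1 are gone. C5-C3 drops to a single bond, O1-C8 rises to a double bond, and C8-O6 drops to a single bond. The varied group stands directly on C3, an atom whose bonds change: on the left-hand side on a carbon of the double bond, on the right-hand side on a ring carbon of the epoxide.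

Structures are not part of the comparison: reactants and products are those of B3LYP-D3(BJ)/def2-SVP, and so are the harmonic frequencies; the four reaction energies are computed at B3LYP-D3(BJ)/def2-SVP for the gas phase; two reaction energies within 1.0 kcal/mol of each other are too close to call; otherwise the more negative one is named as the lower; right-hand side less left-hand side, taken between the separate, relaxed molecules of the two sides: that is either member's reaction energy; the zero-point-corrected energy of a molecule is its electronic energy together with what its harmonic vibrations hold at absolute zero.

The trimethylsilyl member's reaction energy in electronic energy amounts to -46.4 kcal/mol, the propyl member's to -50.1 kcal/mol: a difference of 3.7 kcal/mol, and the propyl member lies lower.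

In the zero-point-corrected energy the reaction energy of the trimethylsilyl member is -45.2 kcal/mol and that of the propyl member -48.7 kcal/mol; the difference comes to 3.5 kcal/mol, and the lower value belongs to the propyl member.

Subtracting the trimethylsilyl member's reaction energy from the propyl member's gives the energy of a formal exchange: the propyl member's reaction forwards, the trimethylsilyl member's backwards.

As the kind of energy changes, the trimethylsilyl member's reaction energy shifts by +1.2 kcal/mol, the propyl member's by +1.4 kcal/mol; with its sign, the difference is -3.7 kcal/mol before and -3.5 kcal/mol after the change, 0.2 kcal/mol apart.

In this class, where 570 pairs of 412 reactions are counted, 0.1 kcal/mol is the median size of a difference's change, 1.5 kcal/mol that of a reaction energy's shift; in eight pairs out of ten the change is 0.2 kcal/mol or less; of 314 pairs with a lower member in electronic energy, that member is still the lower in the zero-point-corrected energy in 288, the other one in none, and the call is too close in 26; this pair was itself counted.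

On a further pair from this class, the difference in electronic energy is kept as the estimate in the zero-point-corrected energy, with 0.2 kcal/mol either way covering eight cases out of ten; the ranking is kept in 288 of 314 ranked pairs; for a single reaction energy the median shift is 1.5 kcal/mol, two times the difference's 0.1 kcal/mol or more; the counts compare one setting with the other and give no verdict on the harmonic treatment.

This pair's own difference changes by 0.2 kcal/mol between the two settings, within the rule's 0.2 kcal/mol; the propyl member stays the lower member, in electronic energy and in the zero-point-corrected energy.

How often such an estimate holds was counted on some computed cases of the class; for further cases it may hold less often.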